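Let us start with what stands on the board. The reactant `NC([CH:2]=[O:4])[CH:6](O)[OH:1]` has a central carbon that bears an amino group and two arms. One arm is the aldehyde, C2 doubly bonded to O4. The other arm is C6, which carries two hydroxyl groups and the hydrogen H6; one of these hydroxyl groups is O1 with its hydrogen H1. The product `NC([CH2:2][OH:4])[C:6](O)=[O:1]` has a hydroxymethyl group where the aldehyde was, and a carboxylic acid group where C6 stood with its two hydroxyl groups.

We read the bond changes straight from the two drawings. H6 leaves C6 and ends on C2: C6-H6 breaks, C2-H6 forms. H1 leaves O1 and ends on O4: O1-H1 breaks, O4-H1 forms. C6-O1 rises to a double bond, and C2-O4 drops to a single bond. So two hydrogens cross from one arm to the other in the same step, and at the saddle point the reacting atoms form a ring of six atoms: C6, H6, C2, O4, H1, O1.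

The saddle point and the minima on both sides of it were optimised at B3LYP-D3(BJ)/def2-SVP in the gas phase; the other levels we have are single points on those geometries. What we want to know is this: how high is the barrier, and how far does that number depend on the level we quote it at?

Before any energy goes on the board, our convention: unless something else is named, an energy here is an electronic energy at B3LYP-D3(BJ)/def2-SVP in the gas phase, and a barrier is counted from the minimum at the reactant end of the path.

We take the shifts ahead of the barriers, and we begin with the level that keeps the basis set. In electronic energy in the gas phase, the change from B3LYP-D3(BJ)/def2-SVP to B3LYP/def2-SVP//B3LYP-D3(BJ)/def2-SVP moves the barrier, counted from the minimum at the reactant end of the path, by 0.4 kcal/mol, which counts as about the same. Next comes the level with another functional and another basis set. In electronic energy in the gas phase, the change from B3LYP-D3(BJ)/def2-SVP to M06-2X/def2-TZVP//B3LYP-D3(BJ)/def2-SVP raises the barrier, counted from the minimum at the reactant end of the path, by 5.8 kcal/mol.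

Now the barriers themselves, written side by side in that order of levels: on the geometries optimised at B3LYP-D3(BJ)/def2-SVP, the saddle point's and those of the minima on both sides, the barrier in electronic energy above the minimum at the reactant end of the path in the gas phase comes to 44.0 kcal/mol at B3LYP-D3(BJ)/def2-SVP, 44.4 kcal/mol at B3LYP/def2-SVP and 49.7 kcal/mol at M06-2X/def2-TZVP.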